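`C=CC[N+:2](=[CH2:7])[O-:1].COC(=O)[CH:4]=[CH2:9]`

I start with what is drawn. `C=CC[N+:2](=[CH2:7])[O-:1]` brings three reacting atoms: O1, N2 and C7. N2 sits between the other two and carries an allyl group, and that molecule is the same in both reactions. The second molecule brings the double bond C4-C9. In one member it is `[CH2:9]=[CH:4]C(=O)OC`, and in the other it is `[CH2:9]=[CH:4]C1CC1`. C9 is a bare methylene end in both. C4 carries the group that varies: a methoxycarbonyl group or a cyclopropyl group. So the change sits directly on an atom that gains a bond.

I write the step out once: `C=CC[N+:2](=[CH2:7])[O-:1].COC(=O)[CH:4]=[CH2:9]>>C=CC[N:2]1[CH2:7][CH2:9][C@@H:4](C(=O)OC)[O:1]1`. C7-C9 forms and O1-C4 forms. C7-N2 and C4-C9 each drop to a single bond. A ring of five atoms closes.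

What should each group do? The forecaster reasoned that the ester group would be a strong withdrawing and conjugating group. It thought the ester would lower the unoccupied orbital of the alkene and make the alkene a good partner for the nitrone. The forecaster expected the cyclopropyl group to be a weak donor that would do little for that orbital. The forecaster judged that this alkene would behave much like a plain alkyl-substituted one. The forecaster concluded that the methoxycarbonyl member would have the lower barrier and that the gap would be clear.

Barriers are counted from the separated molecules; unless something else is named they are given in electronic energy, in the gas phase, at ωB97M-V/def2-TZVP//B3LYP-D3(BJ)/def2-SVP. On the order of the two members, the blind forecast that the methoxycarbonyl member would have the lower barrier holds: the barrier in electronic energy above the separated molecules at ωB97M-V/def2-TZVP//B3LYP-D3(BJ)/def2-SVP in the gas phase for the methoxycarbonyl member, 6.9 kcal/mol, is lower than that for the cyclopropyl member, 11.5 kcal/mol. The blind forecast of 3.5 kcal/mol for the gap by which the methoxycarbonyl member would lie below the other, both barriers taken in electronic energy above the separated molecules at ωB97M-V/def2-TZVP//B3LYP-D3(BJ)/def2-SVP in the gas phase, came out 1.1 kcal/mol too small, which counts as a hit. Set side by side, the barrier in electronic energy above the separated molecules at ωB97M-V/def2-TZVP//B3LYP-D3(BJ)/def2-SVP in the gas phase of the methoxycarbonyl member lies 4.6 kcal/mol below that of the cyclopropyl member.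

Now I look at the transition states. The reacting atoms form a ring of five atoms in each, exo in both, and the methoxycarbonyl member is also s-cis. The bond orders are of Wiberg's kind, in the IAO basis and the charges are IAO charges, at B3LYP-D3(BJ)/def2-SVP.

The group stands on C4. The next bond to ask about is O1-C4. I take the distance: O1-C4 at the transition state of the methoxycarbonyl member, 2.27 Å, is longer than that bond at the transition state of the cyclopropyl member, 2.22 Å. Then I go to the other new bond, at the methylene end. Here C7-C9 at the transition state of the methoxycarbonyl member, 2.05 Å, is shorter than that bond at the transition state of the cyclopropyl member, 2.14 Å. Within the methoxycarbonyl member, C7-C9 is further along than O1-C4 at the transition state of the methoxycarbonyl member. The transition state is early in both members.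

Now I go through the charges, atom by atom. I begin on the atom that bears the group, where the charge on C4 at the transition state of the cyclopropyl member, -0.07 e, is more positive than that at the transition state of the methoxycarbonyl member, -0.16 e. At its partner in the double bond, the charge on C9 at the transition state of the cyclopropyl member, -0.32 e, is more negative than that at the transition state of the methoxycarbonyl member, -0.28 e. On the oxygen, the charge on O1 at the transition state of the cyclopropyl member, -0.47 e, is more negative than that at the transition state of the methoxycarbonyl member, -0.42 e. At the nitrone carbon, the charge on C7 at the transition state of the cyclopropyl member, -0.19 e, and that at the transition state of the methoxycarbonyl member, -0.18 e, are about the same.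

Where does the step end? I compare the two products against their starting molecules: the reaction energy in electronic energy between the separate, relaxed molecules of the two sides at ωB97M-V/def2-TZVP//B3LYP-D3(BJ)/def2-SVP in the gas phase for the methoxycarbonyl member, -33.7 kcal/mol, is higher than that for the cyclopropyl member, -36.3 kcal/mol.

Does the C7-C9 distance go along with the barrier here?

In this pair the lower barrier in electronic energy above the separated molecules at ωB97M-V/def2-TZVP//B3LYP-D3(BJ)/def2-SVP in the gas phase goes with the shorter C7-C9 distance at the transition state.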